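Which bonds have to be made and broken in `C[C:7](Br)=[CH2:5].FC(F)(F)c1cccc([C:6](=[O:10])[O:2][OH:8])c1>>C[C@@:7]1(Br)[CH2:5][O:8]1.FC(F)(F)c1cccc([C:6]([OH:10])=[O:2])c1`? You make C5-O8, C7-O8 and H8-O10, and you break O8-H8 and O8-O2. Now read the rest off the drawing. C5-C7 drops to a single bond, O2-C6 rises to a double bond, and C6-O10 drops to a single bond. Keep your eye on O8. It starts out joined to O2 and H8, and on the product side it is joined to C5 and C7, so a ring of three atoms closes, with the bromine and the methyl group on C7. And H8? It ends on O10, on the same molecule it started from. The trifluoromethyl group stays on the benzene ring of that molecule from one side to the other.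

As drawn, from left to right, this step is an epoxidation of an alkene by a peracid (the Prilezhaev reaction).

What is still open here? How high is the barrier of this step, what does the reaction energy come to, and how far does each number differ from one level of theory to the next? For those you need a calculation.

Here is how it was set up. The saddle point and the minima on both sides were optimised at B3LYP-D3(BJ)/def2-SVP, and that is the geometry's own level. Every other level today is a single point on those structures. One convention before any number: unless something else is named, an energy here is an electronic energy at B3LYP-D3(BJ)/def2-SVP in the gas phase and a barrier is counted from the separated molecules.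

So how high is the barrier at the geometry's own level? You get a 12.9 kcal/mol barrier above the separated molecules, in electronic energy at B3LYP-D3(BJ)/def2-SVP in the gas phase. And what separates the two sides of the drawing? For the step as drawn, the calculation has a reaction energy that comes to -49.8 kcal/mol between the separate, relaxed molecules of the two sides, in electronic energy at B3LYP-D3(BJ)/def2-SVP in the gas phase.

Now hold the basis set and change the rest of the level: take PBE0-D3(BJ)/def2-SVP. What is the barrier there? On those geometries you get a 16.3 kcal/mol barrier above the separated molecules, in electronic energy at PBE0-D3(BJ)/def2-SVP//B3LYP-D3(BJ)/def2-SVP in the gas phase. And the reaction energy? On the same geometries you have a reaction energy that comes to -54.8 kcal/mol between the separate, relaxed molecules of the two sides, in electronic energy at PBE0-D3(BJ)/def2-SVP//B3LYP-D3(BJ)/def2-SVP in the gas phase. How far is that barrier from your starting number? With B3LYP-D3(BJ)/def2-SVP as the reference, PBE0-D3(BJ)/def2-SVP//B3LYP-D3(BJ)/def2-SVP gives a barrier, counted from the separated molecules, that is 3.4 kcal/mol higher, in electronic energy in the gas phase.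

Next, keep that name and change the basis set alone: take PBE0-D3(BJ)/def2-TZVP. The barrier comes out as a 17.5 kcal/mol barrier above the separated molecules, in electronic energy at PBE0-D3(BJ)/def2-TZVP//B3LYP-D3(BJ)/def2-SVP in the gas phase. The reaction energy? You find a reaction energy that comes to -52.0 kcal/mol between the separate, relaxed molecules of the two sides, in electronic energy at PBE0-D3(BJ)/def2-TZVP//B3LYP-D3(BJ)/def2-SVP in the gas phase. And the shift in the barrier? With B3LYP-D3(BJ)/def2-SVP as the reference, PBE0-D3(BJ)/def2-TZVP//B3LYP-D3(BJ)/def2-SVP gives a barrier, counted from the separated molecules, that is 4.6 kcal/mol higher, in electronic energy in the gas phase.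

That leaves M06-2X/6-31G(d). On those structures the calculation arrives at a 26.5 kcal/mol barrier above the separated molecules, in electronic energy at M06-2X/6-31G(d)//B3LYP-D3(BJ)/def2-SVP in the gas phase. For the two sides of the drawing you have a reaction energy that comes to -55.4 kcal/mol between the separate, relaxed molecules of the two sides, in electronic energy at M06-2X/6-31G(d)//B3LYP-D3(BJ)/def2-SVP in the gas phase. Now set that barrier against your starting number: with B3LYP-D3(BJ)/def2-SVP as the reference, M06-2X/6-31G(d)//B3LYP-D3(BJ)/def2-SVP gives a barrier, counted from the separated molecules, that is 13.6 kcal/mol higher, in electronic energy in the gas phase.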